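What exactly changes in `COC(=O)Oc1ccc(-[n:2]2[n:7][n:8][c:6](C)[n:4]2)cc1>>COC(=O)Oc1ccc([N-:2][N+:4]#[C:6]C)cc1.[N:7]#[N:8]`: which bonds are made, which are broken, and what stands on each side?

Let us begin with the bonds. C6-N8 breaks and N2-N7 breaks, and the right side shows no new bond between atoms that are unconnected on the left. As drawn, from left to right, this step is a loss of dinitrogen from a 2-substituted tetrazole to a nitrile imine.

On the left stands one molecule, `COC(=O)Oc1ccc(-[n:2]2[n:7][n:8][c:6](C)[n:4]2)cc1`. Its five-membered ring holds four nitrogen atoms and one carbon atom. Read by labels, N2 is bonded to N7, N7 to N8, N8 to C6, C6 to N4, and N4 back to N2. N2 carries a benzene ring, and C6 carries a methyl group. Para to N2, the benzene ring bears a methyl carbonate group, joined to the ring through an oxygen atom.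

On the right stand two molecules. One is dinitrogen, `[N:7]#[N:8]`, made of N7 and N8 alone, and N7-N8 is drawn there as a triple bond. The other is the nitrile imine `C[C:6]#[N+:4][N-:2]c1ccc(OC(=O)OC)cc1`, an open chain: the benzene ring stands on N2, N2 is bonded to N4, N4 to C6, and the methyl group stands on C6. N2 bears a formal negative charge and N4 a formal positive charge. C6-N4 is drawn in this molecule as a triple bond.

All energies are electronic energies in the gas phase; a reaction energy is the difference between the separate, relaxed molecules of the two sides; both levels are run on one set of geometries, from B3LYP-D3(BJ)/def2-SVP. The reaction energy of this step is 18.3 kcal/mol at M06-2X/def2-TZVP, 22.6 kcal/mol at ωB97M-V/def2-TZVP; that is a shift of +4.3 kcal/mol. In this class, with 274 steps counted, the median shift is +3.6 kcal/mol and eight of ten fall between +3.0 kcal/mol and +5.4 kcal/mol; among those counted, this step lies inside that span. On a further step of the class, the reaction energy at ωB97M-V/def2-TZVP is estimated as the one at M06-2X/def2-TZVP plus 3.6 kcal/mol, usually to within 1.8 kcal/mol, as far as that span reaches from the median; the margin is on the shift between the two levels alone, not on how accurate either level is. Applied to this step, the rule turns 18.3 kcal/mol into 21.9 kcal/mol (plus 3.6 kcal/mol), where ωB97M-V/def2-TZVP gives 22.6 kcal/mol; the difference, 0.7 kcal/mol, is inside the margin.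

How often such an estimate holds was counted on some computed cases of the class; for further cases it may hold less often.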